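`Cl[C:9]([CH:6]=[CH2:3])=[CH2:8].c1csc([CH:2]=[O:1])c1>>Cl[C:9]1=[CH:6][CH2:3][C@H:2](c2cccs2)[O:1][CH2:8]1`

`C[C:9]([CH:6]=[CH2:3])=[CH2:8].c1csc([CH:2]=[O:1])c1>>C[C:9]1=[CH:6][CH2:3][C@H:2](c2cccs2)[O:1][CH2:8]1`

As drawn, from left to right, either reaction is a hetero-Diels-Alder reaction of a diene with a heterodienophile.

The single change between the two structures is the group on C9: the chloro member carries a chlorine atom there, and the methyl member carries a methyl group. In each member the diene is a chain of four carbons running from C8 through C9 and C6 to C3, with C8 and C3 as its terminal methylene carbons and C9 and C6 as its inner carbons. The partner in both members is the same aldehyde, a thiophene ring with a formyl group on the ring carbon next to sulfur; the formyl carbon is C2 and its oxygen is O1. Two bonds form in each reaction: C3-C2 and C8-O1. C9-C8, C3-C6 and C2-O1 each drop to a single bond, and C6-C9 rises to a double bond. The varied group stands on an inner diene carbon that takes part in neither new bond, and C9 is bonded directly to C8, the carbon that bonds to oxygen. Each product is a dihydropyran, a ring of six atoms made up of O1, C8, C9, C6, C3 and C2, with the thiophene ring on C2 and the varied group on C9 of the ring double bond.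

Both kinds of energy rest on the geometries computed at B3LYP-D3(BJ)/def2-SVP, and the harmonic frequencies are computed there too; the numbers compared are barriers at B3LYP-D3(BJ)/def2-SVP in the gas phase; no lower barrier is named where the two lie within 1.0 kcal/mol; a barrier means, for both members, the height above the separated molecules; the free energies are for 298.15 K, each molecule taken as an ideal gas at 1 atm; the free energy, unlike the electronic energy, counts that two separate molecules give up free motion to reach one saddle point. The members are compared by their exo transition states, and the endo ones are left out. In electronic energy the calculation gives 24.6 kcal/mol for the chloro member and 24.0 kcal/mol for the methyl member; at 0.6 kcal/mol apart the two are too close to call. In free energy the barrier is 39.3 kcal/mol for the chloro member and 38.2 kcal/mol for the methyl member: the methyl member has the lower one, by 1.1 kcal/mol. From electronic energy to free energy the chloro member's barrier moves by +14.7 kcal/mol and the methyl member's by +14.2 kcal/mol: the gap (the methyl member's barrier less the chloro member's) goes from -0.6 kcal/mol to -1.1 kcal/mol and so moves by 0.5 kcal/mol. Across 509 counted pairs of 516 reactions in this class, a barrier's move has a median size of 15.2 kcal/mol, a gap's move one of 0.4 kcal/mol, and eight of ten gaps move by no more than 0.7 kcal/mol; the order that is called in electronic energy, in 357 pairs, stands in free energy in 325, is turned round in none and is too close to call in 32; this pair is one of those counted. Turning to a further pair of the class, the estimate of the gap in free energy is the gap in electronic energy, to within 0.7 kcal/mol in eight cases of ten; the barriers themselves move at least twice as far: 15.2 kcal/mol in the median against 0.4 kcal/mol; the 0.7 kcal/mol comes from the spread of the gaps' moves and holds nothing of the error of the harmonic treatment. With 0.5 kcal/mol, the move of this pair's gap lies within the 0.7 kcal/mol that eight of ten keep; and an order that cannot be called in electronic energy is called in free energy: the lower barrier is the methyl member's.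

How often such an estimate holds was counted on some computed cases of the class; for further cases it may hold less often.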